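`O=[N+]([O-])c1cccc([C@:4]23[CH:11]=[CH:10][C@H:8]([CH:1]=[CH:6]2)[CH2:2][CH2:3]3)c1`

The bonds to be broken are C4-C3 and C8-C2, and the labels of the reaction show where they lie: `O=[N+]([O-])c1cccc([C@:4]23[CH:11]=[CH:10][C@H:8]([CH:1]=[CH:6]2)[CH2:2][CH2:3]3)c1>>O=[N+]([O-])c1cccc(-[c:4]2[cH:11][cH:10][cH:8][cH:1][cH:6]2)c1.[CH2:2]=[CH2:3]`. As drawn, from left to right, this step is a retro-Diels-Alder loss of an alkene from a bicyclooctadiene to an arene. No bond has to be made between atoms that stand apart in the reactant: every change in the drawing runs along bonds already present. The reactant is a bicyclic hydrocarbon skeleton carrying a nitrophenyl substituent. C4 and C8 are its bridgeheads, linked by three bridges of two carbons each: C11 and C10, joined by a double bond; C6 and C1, likewise joined by a double bond; and C3 and C2, two methylene carbons joined by a single bond. C4 has four carbon neighbours: C3, C11, C6 and one carbon of the aryl ring, whose nitro group stands meta to that link. C8 has three carbon neighbours, C2, C10 and C1, and one hydrogen. The two-carbon bridge leaves as ethene, `[CH2:2]=[CH2:3]`, and C2-C3 rises to a double bond. The remaining six carbons, C4, C11, C10, C8, C1 and C6, make up a new benzene ring in `O=[N+]([O-])c1cccc(-[c:4]2[cH:11][cH:10][cH:8][cH:1][cH:6]2)c1`: C4-C11, C4-C6, C10-C8 and C8-C1 gain double-bond character, while C11-C10 and C1-C6, double as drawn in the reactant, become bonds of the arene ring. In the product C4 is the carbon joining the two aryl rings, and C8, para to it, is a ring carbon bearing hydrogen. Each barrier stands above the reactant at its lowest located minimum; no structure was relaxed in a solvent model: each such model acts on the gas-phase geometries as they are; barriers are told in electronic energy, at B3LYP-D3(BJ)/def2-SVP. For this step the calculation gives a barrier of 26.7 kcal/mol in the gas phase and of 26.3 kcal/mol in a conductor-like polarizable continuum model of toluene; that makes a shift of -0.4 kcal/mol. Across the 158 steps counted in this class, eight of ten shifts lie from -0.6 kcal/mol to -0.1 kcal/mol, around a median of -0.4 kcal/mol; this step belongs to those counted and lies within that span. For a further step that belongs to this class, the barrier in the gas phase less 0.4 kcal/mol serves as the estimate of the one in the conductor-like model of toluene; the margin that goes with the estimate is 0.3 kcal/mol (so far does the span reach from its median); the margin is on the shift alone, not on how true the continuum model is; at 0.3 kcal/mol the margin is over half of the median's 0.4 kcal/mol: the rule says which way the barrier shifts rather than how far. For the step at hand, 26.7 kcal/mol less 0.4 kcal/mol gives 26.3 kcal/mol, the very value computed in the conductor-like model of toluene, to the tenth; with nothing taken off the gap would be 0.4 kcal/mol. With the geometries unchanged, a better level, ωB97M-V/def2-TZVP, gives this step a gas-phase barrier of 34.1 kcal/mol.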